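`Fc1ccc([N+:2]([BH3-:4])=[CH2:3])cc1`

Bonds to make and break: H4-C3 and B4-H4, in `Fc1ccc([N+:2]([BH3-:4])=[CH2:3])cc1>>Fc1ccc([N:2]([BH2:4])[CH3:3])cc1`.

As drawn, from left to right, this step is a hydride shift from boron to carbon in the Lewis adduct of a borane and an imine. The step starts from the Lewis adduct of the borane and the imine, and the B-N bond stays; the saddle point and the path are computed here for that adduct alone, in the gas phase.

Reactant, then. N2 carries a formal plus charge and three partners: the aryl ring, C3 through a double bond and B4 through a single bond. B4 carries the formal minus charge and three hydrogens, and H4 is the one of the three that moves. C3 is a methylene end, with two hydrogens and N2 as its only other partner. The aryl ring has six carbons, with fluorine on the ring carbon opposite the one that bears N2.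

Now the change. H4-C3 forms and B4-H4 breaks, with H4 passing from B4 to C3. C3-N2 drops to a single bond. In the product, C3 is a methyl group on N2, and B4 has two hydrogens and three partners in all. N2 is a neutral nitrogen with three single bonds, and the drawing carries formal charges on neither N2 nor B4.

Every structure stays as optimised in the gas phase; a solvent model changes the energy alone; every barrier is taken from the reactant at its lowest located minimum; barriers are told in electronic energy, at B3LYP-D3(BJ)/def2-SVP. This step's barrier stands at 27.0 kcal/mol in the gas phase and at 29.9 kcal/mol in a conductor-like polarizable continuum model of acetonitrile, a shift of +2.9 kcal/mol with the change of medium. Looking at all 108 counted steps of this class, the median shift of the barrier is +2.7 kcal/mol; eight of ten lie between +1.9 kcal/mol and +3.3 kcal/mol; this step belongs to those counted and lies within that span. Should a further step of the class come up, add 2.7 kcal/mol to its barrier in the gas phase to estimate the one in the conductor-like model of acetonitrile; the margin that goes with the estimate is 0.8 kcal/mol, the farthest that the span runs from its median; what the margin covers is the shift's spread among the counted steps, not a model's error. Worked through for this step, 27.0 kcal/mol plus 2.7 kcal/mol equals 29.7 kcal/mol, while the conductor-like model of acetonitrile gives 29.9 kcal/mol, a distance of 0.2 kcal/mol, inside the margin; had nothing been added, 2.9 kcal/mol would lie between the two.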